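`C[N:3]([C:9](c1cccnc1)=[O:6])[SiH:2](C)C`

Si2-O6 has to form and Si2-N3 has to break, and we write the whole change on the board as `C[N:3]([C:9](c1cccnc1)=[O:6])[SiH:2](C)C>>C/[N:3]=[C:9](\c1cccnc1)[O:6][SiH:2](C)C`. The step drawn here, read from left to right, is a 1,3-shift of a silyl group from nitrogen to oxygen.

Let us read the left side atom by atom. Si2 carries two methyl groups and a hydrogen, and its remaining bond runs to N3. N3 carries a methyl group as well, and its third bond goes to the carbonyl carbon C9. C9 holds O6 by a double bond and also bears a pyridine ring, a ring of six atoms with one nitrogen among them. Neither side of the arrow carries a formal charge.

Now the right side. Si2, with the same three groups, stands on O6, and N3 still bears its methyl group and its link to C9. The drawing also alters the two bonds at C9: C9-O6 drops to a single bond and N3-C9 rises to a double bond. The pyridine ring stays on C9 and is drawn alike on both sides. C9 is bonded to both N3 and O6, so Si2 passes from one neighbour of C9 to the other.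

With the drawing read, we turn to the calculation and take the path from the reactant end toward the product end. Our conventions come along with us. The level is B3LYP-D3(BJ)/def2-SVP in the gas phase and the energies are given in electronic energy, unless something else is named; a barrier is counted from the minimum at the reactant end of the path. By bond order is meant the Wiberg bond order in the IAO basis.

The path runs in two stages through a single transition state, with no minimum between them. We watch the two contacts of Si2, to O6 and to N3. 26% into the stretch of the path in which the bonds change, the electronic energy at B3LYP-D3(BJ)/def2-SVP in the gas phase stands at 12.4 kcal/mol above the minimum at the reactant end of the path; Si2-O6 is 2.18 Å long (bond order 0.24), Si2-N3 is 1.91 Å long (0.61).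

Where on the way of Si2 from N3 to O6 does the transition state lie? The transition state lies at 41% of the stretch of the path in which the bonds change. How far have the bond changes come there? Judged by how far the bond changes have come at the transition state, 47% on average (under 40% early, over 60% late), the transition state is central; the per cent of the stretch says where it lies on the way, which is another measure.

How high is that transition state? The calculation gives a 14.5 kcal/mol barrier in electronic energy above the minimum at the reactant end of the path at B3LYP-D3(BJ)/def2-SVP in the gas phase. Beside it stands a 12.9 kcal/mol barrier in electronic energy above the minimum at the reactant end of the path at ωB97M-V/def2-TZVP//B3LYP-D3(BJ)/def2-SVP in the gas phase.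

We look again at Si2-O6 and Si2-N3. 51% into the stretch of the path in which the bonds change, the electronic energy at B3LYP-D3(BJ)/def2-SVP in the gas phase stands at 13.8 kcal/mol above the minimum at the reactant end of the path; Si2-O6 is 1.91 Å long (bond order 0.50), Si2-N3 is 2.10 Å long (0.38).

At 51% of that stretch the path is not yet at its end: the energy there lies 10.5 kcal/mol above the minimum at the product end of the path. For the step as drawn, the calculation finds a reaction energy in electronic energy between the minima at the two ends of the path at B3LYP-D3(BJ)/def2-SVP in the gas phase that comes to 3.3 kcal/mol.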